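Question: in the rearrangement `C=[C:5](/[CH:2]=[N:1]/N)[CH2:7]C>>C=[C:5]=[CH:2][N:1](N)[CH2:7]C`, which bonds change, how far has each come at the saddle point, and how high is the barrier in each direction?

The bonds change within a ring of four atoms: N1, C2, C5 and C7. In the reactant `C=[C:5](/[CH:2]=[N:1]/N)[CH2:7]C`, C7 is the methylene carbon of an ethyl group and is bonded to C5. C5 also carries a terminal methylene group by a double bond and is singly bonded to C2. C2 bears one hydrogen and is doubly bonded to N1, and N1 carries an amino group. In the product `C=[C:5]=[CH:2][N:1](N)[CH2:7]C`, the ethyl group sits on N1. Four changes follow from the drawings. C7-N1 forms. C7-C5 breaks. C5-C2 rises to a double bond, so C5 holds two double bonds in the product. C2-N1 drops to a single bond. The ethyl group thus changes its place from one end of the three-atom chain C5, C2, N1 to the other end.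

How far from each of its two partners does C7 stand at the saddle point? The calculation gives 2.24 Å for C7-N1 and 2.38 Å for C7-C5 at the transition state.

Which of the two bonds to C7 has changed by the greater share? For what comes next, charges are IAO charges and bond orders are Wiberg bond orders in the IAO basis, at B3LYP-D3(BJ)/def2-SVP on the data set's geometries. The calculation finds C7-N1 with a bond order of 0.39 at the transition state and C7-C5 with a bond order of 0.37. On the shares: C7-N1 has made 39% of its change in bond order, and C7-C5 has made 63% of its change in bond order. The comparison is plain: at the transition state, C7-C5 is further along than C7-N1.

What of the two bonds in the chain that C7 spans? The calculation finds C5-C2 with a bond order of 1.54 at the transition state and C2-N1 with a bond order of 1.36.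

Does the saddle point look like the reactant or like the product? By the calculation, the two forming and breaking bonds have made 51% of their change in bond order on average at the transition state, and this is a central transition state.

Does the ethyl carbon hold charge while it sits between its two partners? The calculation gives a charge of -0.21 e on C7 at the transition state, beside a charge of -0.06 e on C5 and a charge of -0.14 e on N1.

Now the energies. For these, the level is B3LYP-D3/TZVP in the gas phase and the energies are given in electronic energy, unless something else is named; a barrier is counted from the reactant as the data set optimised it on its own. The RGD1 data set gives the energies, at B3LYP-D3/TZVP; ours, on the set's geometries, are the bond orders and charges, at B3LYP-D3(BJ)/def2-SVP; the set assigned the saddle point to this reaction with a trained classifier, and it reports no path followed from it at a DFT level. How high is the forward barrier? The calculation gives a 96.3 kcal/mol barrier in electronic energy at B3LYP-D3/TZVP in the gas phase (above the reactant as the data set optimised it on its own). How do the two sides compare? The calculation gives a reaction energy in electronic energy at B3LYP-D3/TZVP in the gas phase (between the molecules of the two sides, each as the data set optimised it on its own) that comes to 29.4 kcal/mol. For the way back, the calculation gives a reverse barrier of 66.9 kcal/mol in electronic energy at B3LYP-D3/TZVP in the gas phase (above the product as the data set optimised it on its own).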